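The bonds come first, read from this step: `[RhH2+:4]<-1<-2(<-[CH2:5]=[CH:2]1[C@H]1N(c3c(cc(cc3)F)C(=O)C1)C(OC)=O)(<-[OH]C)<-[P:1](C)(C)c1c([P:3]2(C)C)cccc1>>[RhH+:4]<-1(<-[OH]C)(<-[P:1](c2c(cccc2)[P:3]1(C)C)(C)C)[C@@H:2]([C@@H]1CC(c2c(N1C(OC)=O)ccc(F)c2)=O)[CH3:5]` C5-H4 forms, and Rh4-H4 and Rh4-C5 pass into an agostic contact. What happens here is a hydride shift from a cationic rhodium dihydride to the end carbon of a bound alkene. On the drawing, Rh4 carries a second hydrogen besides H4, and the alkene holds the metal side-on through C2 and C5. Energies and coordinates are those of OrbMol v2 (a neural network potential). The ligands of Rh4 at the start include bis(dimethylphosphino)benzene and methanol. C2 bears a ring with a ketone and a nitrogen carrying a methyl carbamate, and that ring is fused to a fluorinated benzene ring. At the start the alkene is already lined up with the bond from Rh4 to H4. The complex bears a single positive charge, and the counterion was left out.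

A forecast came first, made from the drawing, the kind of step and a note on the starting form, with no number in hand. The forecaster took the metal for an electron-poor cationic rhodium centre held by a rigid, strongly donating diphosphine, with methanol as a weak ligand ready to steady the site left empty, and it judged H4 ready to migrate, the more so if it sat opposite a phosphorus. With the alkene already in place, it pictured little reorganisation and a small barrier through a compact saddle point holding Rh4, H4, C5 and C2 together. It sent H4 to C5 while Rh4 kept C2, giving a secondary alkyl, and it let the ring beside C2, crowding the metal and mildly withdrawing electrons, push the barrier up only a little. Trading weak alkene donation and a metal-hydrogen bond for a strong carbon-hydrogen bond and a metal-carbon bond looked clearly downhill to it, though an open site on the product, only partly repaired by an agostic contact or by the ketone or carbamate, and a strained alkyl held the gain back. A downhill step with a small barrier implied an early saddle point, and it stretched the metal-hydrogen bond only a little.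

Now the calculation. OrbMol v2 was fitted to ωB97M-V/def2-TZVPD, and a small network trained at this level on like steps corrected the electronic energies. Energies come first, each with its verdict. Gas-phase electronic energy is meant, counted from the starting minimum. The path crosses a saddle point 2.8 kcal/mol above the start. A single initial conformer lies behind the barrier. On the barrier the forecaster gave 5.0 kcal/mol, which is 2.2 kcal/mol too high. From the final form the path faces a barrier that comes to 6.5 kcal/mol for the way back. In one direction, forward or back, the barrier is near the error of the method. The step ends 3.7 kcal/mol below its start. The guess for end minus start, -12.0 kcal/mol, ended up 8.3 kcal/mol too low.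

Bond by bond, then. At the top of the barrier Rh4-H4 reads 1.61 Å; it is 1.57 Å in the starting form and 1.85 Å in the final form. The guess for Rh4-H4 at the saddle, 1.68 Å, lay 0.07 Å too long. Rh4-C5 comes to 2.24 Å at the top of the barrier, against 2.27 Å in the starting form and 2.32 Å in the final form. C5-H4 is 1.18 Å in the final form. No length is given for C5-H4 in the transition state, where the method is less certain. At the end H4 and C5 are held by Rh4 in an agostic contact, which the drawing does not show. The rest of the metal's surroundings shift along with these. At the top of the barrier Rh4-C2 is 2.16 Å, in the final form 2.07 Å. C2-C5 passes from 1.37 Å through 1.42 Å at the top of the barrier to 1.50 Å. Rh4-P3 moves from 2.39 Å through 2.35 Å at the top of the barrier to 2.24 Å. Rh4-P1 passes from 2.25 Å in the starting form to 2.30 Å at the top of the barrier and to 2.35 Å in the final form.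

Two limits belong in these notes. Electronic energies hold no zero-point energy, while a hydrogen moves in this step. One arrangement of the ligands was computed. Only this one step of the cycle was computed.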